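Question: how high is the barrier of the step `CC(C)[C:1]1=[CH:9][C:3](C)(C)[S:8][CH:6]=[CH:2]1>>CC(C)/[C:1]([CH:9]=[C:3](C)C)=[CH:2]/[CH:6]=[S:8]`, and how does its transition state look?

The forecaster could see the structures, the bonds that change, the level and the medium, but it could see no number of the calculation. The step drawn here, read from left to right, is a six-electron ring opening of a 2H-thiopyran, in which the bond from sulfur to the saturated ring carbon breaks, to an open-chain thiocarbonyl compound with a cis middle double bond. Read off the drawing, the ring of `CC(C)[C:1]1=[CH:9][C:3](C)(C)[S:8][CH:6]=[CH:2]1` has six atoms: S8, C3, C9, C1, C2 and C6. C3 is the saturated ring carbon and carries two methyl groups, C1 carries the isopropyl group, and C9, C2 and C6 each carry one hydrogen. Which bonds does the step touch? S8-C3 breaks. C9-C1 and C2-C6 each drop to a single bond, while C3-C9, C1-C2 and S8-C6 each rise to a double bond. The open-chain product is `CC(C)=C/C(=C\C=S)C(C)C`.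

The forecaster reasoned that the opening would be uphill in free energy, because the new carbon-sulfur double bond would be a poor bond compared with the single bond it would replace. The forecaster judged that the two methyl groups on C3 would make the breaking bond a tertiary one, weaker and more readily stretched. The forecaster inferred that this weakness would hold the barrier down, and it guessed a single figure for that climb. The forecaster thought that the long and polarizable bonds of sulfur would allow a transition state with S8-C3 already stretched beyond its normal length, and it guessed a single figure for that separation too. A product lying above the reactant should pull the transition state toward the open chain, so the forecaster expected a late transition state.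

The answer now comes from the calculation: the level is ωB97M-V/def2-TZVP//B3LYP-D3(BJ)/def2-SVP in the gas phase, the energies are given in free energy (harmonic, 1 atm) and a barrier is counted from the minimum at the reactant end of the path, unless something else is named. The path has a single stage, and its transition state has a single imaginary frequency of 257i cm-1. The climb from the closed ring up to that transition state comes out as a 28.2 kcal/mol barrier at ωB97M-V/def2-TZVP//B3LYP-D3(BJ)/def2-SVP in the gas phase, in free energy (harmonic, 1 atm), above the minimum at the reactant end of the path. The blind forecast of 29.0 kcal/mol for the barrier in free energy (harmonic, 1 atm) above the minimum at the reactant end of the path at ωB97M-V/def2-TZVP//B3LYP-D3(BJ)/def2-SVP in the gas phase turned out 0.8 kcal/mol too high, which counts as a hit. Between the ring and the open chain stands a 19.8 kcal/mol reaction energy at ωB97M-V/def2-TZVP//B3LYP-D3(BJ)/def2-SVP in the gas phase, in free energy (harmonic, 1 atm), between the minima at the two ends of the path.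

Next is the geometry of the bond that breaks. The optimised structures have S8-C3 at 1.86 Å at the reactant end of the path and S8-C3 at 2.62 Å at the transition state. The forecast of 2.40 Å for S8-C3 turned out 0.22 Å too short.

For the electronic side of the step, charges are IAO charges and bond orders are Wiberg bond orders in the IAO basis, at B3LYP-D3(BJ)/def2-SVP. What do the two ends of the breaking bond carry? They start from 0.15 e on S8 at the reactant end of the path and 0.00 e on C3. At the saddle point the same atoms hold -0.08 e on S8 at the transition state and 0.13 e on C3.

How far have the bonds come? The breaking bond itself appears as S8-C3 with a bond order of 0.28, and S8-C3 has made 72% of its change in bond order. The bond between sulfur and C6 shows S8-C6 with a bond order of 1.54. The carbon skeleton shows C3-C9 with a bond order of 1.47 and C1-C2 with a bond order of 1.40. Alongside these stand C9-C1 with a bond order of 1.34 and C2-C6 with a bond order of 1.39. On the place of the transition state along the path, the blind forecast that the transition state would be late holds: the transition state is late.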